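Take the bonds that have to be made and broken, and read them off by their labels in `c1ccc(-[n:9]2[n:7][cH:6][n:1][n:3]2)cc1>>c1ccc([N-:9][N+:7]#[CH:6])cc1.[N:1]#[N:3]`.

The step drawn here, read from left to right, is a loss of dinitrogen from a 2-substituted tetrazole to a nitrile imine.

Which bonds are gone on the right? C6-N1 and N9-N3: two bonds break. And which are new? Between atoms that were apart, none: every pair of atoms joined on the product side is joined on the reactant side as well.

Now you can look at the molecules. On the left you have one, `c1ccc(-[n:9]2[n:7][cH:6][n:1][n:3]2)cc1`: a five-membered ring of four nitrogens and one carbon, with a phenyl ring on one of the nitrogens. That nitrogen is N9. The carbon is C6, and it bears a hydrogen, while N1 and N3 bear no substituent.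

On the right you have two molecules. The first, `[CH:6]#[N+:7][N-:9]c1ccccc1`, is an open chain running from N9 through N7 to C6. Its drawing gives N9 a formal negative charge and N7 a formal positive charge, and C6-N7 stands as a triple bond. The second, `[N:1]#[N:3]`, is dinitrogen, with N3-N1 as a triple bond.

What surrounds the reacting atoms on the right? N9 has two neighbours, N7 and a phenyl carbon; C6 has two as well, N7 and its hydrogen.

The two levels differ in how the energy is computed, not in the structures: the geometries are those of B3LYP-D3(BJ)/def2-SVP; electronic energies in the gas phase are used throughout; reaction energies are differences between the separate, relaxed molecules of the two sides.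

The reaction energy of this step is 19.0 kcal/mol at M06-2X/def2-TZVP, 22.2 kcal/mol at ωB97M-V/def2-TZVP; that is a shift of +3.2 kcal/mol.

For this class (274 counted steps), the median shift is +3.6 kcal/mol, with eight of ten between +3.0 kcal/mol and +5.4 kcal/mol; this step is among those counted and lies inside that span.

As to a further step of the class, the class's rule gives that step's reaction energy at ωB97M-V/def2-TZVP as the one at M06-2X/def2-TZVP plus 3.6 kcal/mol, allowing 1.8 kcal/mol, as far as that span reaches from the median; such a margin covers the move from one level to the other and says nothing of the error left at the second.

This step by the rule: 19.0 kcal/mol plus 3.6 kcal/mol comes to 22.6 kcal/mol; the value computed at ωB97M-V/def2-TZVP is 22.2 kcal/mol; the two values lie 0.4 kcal/mol apart, inside the margin.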